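Which bonds have to be made and broken in `CS[C:1]([O:3][CH2:9][C:2](Br)=[CH2:6])=[S:4]>>CS[C:1](=[O:3])[S:4][CH2:6][C:2](Br)=[CH2:9]`, and what stands at the reacting atoms on each side?

S4-C6 has to be made and O3-C9 has to be broken. As drawn, from left to right, this step is a [3,3] rearrangement of an O-allylic thiono compound to the S-allylic thiolo compound, drawn as one step.

The reactant `[CH2:6]=[C:2](Br)[CH2:9][O:3][C:1](=[S:4])SC` is a thiocarbonyl compound with a bromoallyl chain on O3, joined through C9. The product `[CH2:9]=[C:2](Br)[CH2:6][S:4][C:1](=[O:3])SC` is a carbonyl compound with a bromoallyl chain on S4, joined through C6. C1-O3 rises to a double bond, and S4-C1 drops to a single bond. Within the chain, C9-C2 rises to a double bond, and C2-C6 drops to a single bond. C6 is the terminal methylene carbon of the reactant's chain and the sulfur-bound methylene carbon of the product's chain; C9 is the oxygen-bound methylene carbon of the reactant and the terminal methylene carbon of the product. C1 carries a methylthio group, and C2 carries the bromine.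

The class is one in which one molecule becomes another; a single level serves throughout, B3LYP-D3(BJ)/def2-SVP in the gas phase, for geometries and harmonic frequencies too; the two reaction energies told here are taken between the reactant and the product, each at its lowest located minimum, as the product side's energy less the reactant side's. A correction of -1.0 kcal/mol leads from this step's reaction energy of -13.5 kcal/mol in electronic energy to -14.5 kcal/mol with zero-point energy. The correction is a change in zero-point energy, the energy that every vibration keeps even at absolute zero: no molecule is gained or lost here, so the correction reflects stiffer or softer vibrations, not more or fewer of them. Leaving the class aside and counting all 14,077 computed steps in which one molecule becomes another, none larger than 26 non-hydrogen atoms, the corrections centre on a median of 0.0 kcal/mol, with four in five between -0.9 kcal/mol and +1.8 kcal/mol; without a class to go by, the estimate is the electronic reaction energy itself, give or take 1.8 kcal/mol. Among 344 counted steps of this class the median correction is -0.8 kcal/mol; -1.0 kcal/mol to -0.7 kcal/mol holds four in five; this step lies at the lower end of that range. To estimate the reaction energy with zero-point energy of a further step of this class, take 0.8 kcal/mol off its electronic reaction energy and allow 0.2 kcal/mol (how far that range reaches from its median); neither margin says how accurate a reaction energy is at this level: each measures the spread of the correction. On this step the coarser rule adds nothing: -13.5 kcal/mol against -14.5 kcal/mol computed, 1.0 kcal/mol apart, inside the coarser rule's margin of 1.8 kcal/mol. Worked with the class's median, -13.5 kcal/mol less 0.8 kcal/mol comes to -14.3 kcal/mol, 0.2 kcal/mol from the computed -14.5 kcal/mol, inside the class's margin of 0.2 kcal/mol; of the two the class's rule lands nearer.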